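Study notes, one step: `C=C[C:1]#[N+:5][O-:7].CC[CH:2]=[S:3]>>C=C[C:1]1=[N:5][O:7][C@@H:2](CC)[S:3]1`.

The step drawn here, read from left to right, is a 1,3-dipolar cycloaddition of a nitrile oxide to a thiocarbonyl group.

Bonds to make: C1-S3 and O7-C2. Bonds to break outright: none as drawn; C1-N5 is a triple bond on the left and a double bond on the right, and S3-C2 drops to a single bond. On the left, `C=C[C:1]#[N+:5][O-:7]` is the nitrile oxide: C1 carries a vinyl group and is joined to N5, which has a formal plus charge, and O7 on N5 has a formal minus charge. `CC[CH:2]=[S:3]` is the thiocarbonyl compound: C2 carries an ethyl group and one hydrogen, with S3 as its double-bonded partner. On the right, `C=C[C:1]1=[N:5][O:7][C@@H:2](CC)[S:3]1` is one five-membered ring, C1, N5, O7, C2, S3 in that order, with no formal charges. C2 is a stereocentre there, drawn as one configuration, with S3 and O7 both on it; C1 bears both S3 and N5.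

By reaction energy is meant the difference between the separate, relaxed molecules of the two sides; both levels are run on one set of geometries, from B3LYP-D3(BJ)/def2-SVP; electronic energies in the gas phase are used throughout. From B3LYP-D3(BJ)/def2-SVP to B3LYP-D3(BJ)/def2-TZVP this step's reaction energy goes from -43.7 kcal/mol to -41.0 kcal/mol: a shift of +2.7 kcal/mol. Within the class, over 71 counted steps, the median shift is +2.3 kcal/mol, with eight of ten between +1.0 kcal/mol and +3.2 kcal/mol; among those counted, this step lies inside that span. For a further step in this class, the estimate of the reaction energy at B3LYP-D3(BJ)/def2-TZVP is the value at B3LYP-D3(BJ)/def2-SVP plus 2.3 kcal/mol, with a margin of 1.3 kcal/mol, that span's farthest reach from its median; such a margin covers the move from one level to the other and says nothing of the error left at the second. This step by the rule: -43.7 kcal/mol plus 2.3 kcal/mol comes to -41.4 kcal/mol, against -41.0 kcal/mol at B3LYP-D3(BJ)/def2-TZVP; the two values lie 0.4 kcal/mol apart, inside the margin.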